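`FC(F)(F)Oc1ccccc1[C:1]1=[CH:7][C:10](=[O:6])[C:5](=[O:2])[O:4]1>>FC(F)(F)Oc1ccccc1[C:1]([CH:7]=[C:10]=[O:6])=[O:4].[C-:5]#[O+:2]`

`c1ccc([C:1]2=[CH:7][C:10](=[O:6])[C:5](=[O:2])[O:4]2)c(C2OCCO2)c1>>c1ccc([C:1]([CH:7]=[C:10]=[O:6])=[O:4])c(C2OCCO2)c1.[C-:5]#[O+:2]`

Each of the two reactions drawn here, read from left to right, is a loss of carbon monoxide from a furan-2,3-dione to an alpha-oxoketene.

The trifluoromethoxy member and the 1,3-dioxolan-2-yl member share their reacting core: a five-membered ring of one oxygen, two adjacent carbonyl carbons and two carbons joined by a double bond, with a benzene ring attached. In both, the ring runs through C1, C7, C10, C5 and O4. C1 bears the benzene ring and is double-bonded to C7, which carries a hydrogen. C10 holds the carbonyl oxygen O6, and C5 holds the carbonyl oxygen O2. Two bonds break, O4-C5 and C5-C10, and both are bonds of C5. C5 departs with O2 as carbon monoxide, C5-O2 rising to a triple bond, and no bond forms between atoms that were apart. The ring is thereby opened to a chain. O4 stays on C1, where O4-C1 rises to a double bond, giving a ketone. C7-C1 drops to a single bond, and C10-C7 rises to a double bond, giving the ketene end with O6 on C10.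

The one change lies on the benzene ring, on the carbon ortho to the one bound to C1. The trifluoromethoxy member has its group attached there through oxygen. The 1,3-dioxolan-2-yl member has a five-membered ring with two oxygens, attached through the carbon between them. This point of attachment is two bonds from C1, and the group stays in place in the alpha-oxoketene.

At 1.0 kcal/mol or less a gap counts as too close to call; a barrier means, for both members, the height above the reactant at its lowest located minimum; both media use one set of geometries, optimised in the gas phase; the kind of energy and the level stay the same throughout: electronic energy, at B3LYP-D3(BJ)/def2-SVP.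

The barriers in the gas phase are 28.8 kcal/mol for the trifluoromethoxy member and 29.9 kcal/mol for the 1,3-dioxolan-2-yl member; between the two lies a gap of 1.1 kcal/mol, the trifluoromethoxy member being the lower.

In a conductor-like polarizable continuum model of acetonitrile, the trifluoromethoxy member has a barrier of 32.1 kcal/mol and the 1,3-dioxolan-2-yl member one of 32.9 kcal/mol; with 0.8 kcal/mol between the two, the barriers are too close to call.

Set against the gas phase, the conductor-like model of acetonitrile moves the trifluoromethoxy member's barrier by +3.3 kcal/mol and the 1,3-dioxolan-2-yl member's by +3.0 kcal/mol; the gap between the two, counted as the 1,3-dioxolan-2-yl member's barrier less the trifluoromethoxy member's, changes from +1.1 kcal/mol to +0.8 kcal/mol, by 0.3 kcal/mol.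

Over 345 counted pairs, made of 238 reactions of this class, a single barrier moves by a median of 3.0 kcal/mol, the gap of a pair by a median of 0.4 kcal/mol, signs left aside; eight of ten gaps stay within 0.9 kcal/mol; where the gap is called in the gas phase, in 196 pairs, the order holds in the conductor-like model of acetonitrile in 183, turns in none and is too close to call in 13; the count takes in this pair too.

For a further pair of this class, what the gap is in the gas phase serves as the estimate in the conductor-like model of acetonitrile, and eight of ten stay within 0.9 kcal/mol of that; against a gap's 0.4 kcal/mol, a barrier's own median move is 3.0 kcal/mol: twice as much or more; none of these numbers says how accurate the continuum model is.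

For this pair the gap's move is 0.3 kcal/mol: within the 0.9 kcal/mol that covers eight cases of ten; the order of the two is called in the gas phase and too close to call in the conductor-like model of acetonitrile.

How often such an estimate holds was counted on some computed cases of the class; for further cases it may hold less often.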